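The forecaster's first thought on seeing the structures was that a formyl group would walk across a three-carbon array. The reactant is `CC(C=O)C(O)=C=O`. The product is `C/C=C(/O)C(=O)C=O`. With labels the step is `C[CH:5]([CH:6]=O)[C:4](O)=[C:1]=O>>C/[CH:5]=[C:4](/O)[C:1](=O)[CH:6]=O`. What can be read off the drawing is plain enough. C6 is the formyl carbon and is bonded to C5, which also carries the methyl group. C5 is bonded to C4, which carries the hydroxy group, and C4 is doubly bonded to C1, the carbon of the ketene unit. In the product C6 is bonded to C1. The bond C6-C1 forms and the bond C5-C6 breaks. C5-C4 rises to a double bond, and C4-C1 drops to a single bond.

What would one have to know to put numbers on this with no computer at hand? The forecaster pictured a single shift in which C6 would bridge C5 and C1 at once. The forecaster reasoned that the migrating carbon would have to keep partial bonds to two centres with another carbon lying between them, and it reasoned that such a compact arrangement should cost energy. The forecaster thought that the lone pair of the hydroxy group would ease the crossing by supporting positive charge on C4. From these two considerations it guessed its barrier. On the geometry the forecaster argued that the bridging would leave both bonds stretched to a like degree. The forecaster expected the release of energy to pull the structure slightly toward the reactant side, so that C5-C6 should be the shorter of the two partial bonds. The transition state was expected to be central.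

Now the questions, one at a time. Which shape do the reacting atoms take at the saddle point? They form a ring of four atoms, C1, C4, C5 and C6, and the path has a single stage. Is it a proper saddle point? The optimised structure has a single imaginary frequency of 806i cm-1.

How long is the new bond there? The calculation finds C6-C1 measuring 1.75 Å at the transition state, against C6-C1 measuring 1.54 Å at the product end of the path. The blind forecast of 2.05 Å for C6-C1 at the transition state came out 0.30 Å too long. And the bond that is given up? It starts as C5-C6 measuring 1.52 Å at the reactant end of the path, and the saddle point shows C5-C6 measuring 1.81 Å at the transition state. On this distance, the forecast of 1.95 Å for C5-C6 came out 0.14 Å too long, which counts as a hit. But the guess that C5-C6 would be the shorter of the two partial bonds did not hold.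

Lengths alone do not say how much bonding is present, and a measure has to be fixed for that: by bond order is meant the Wiberg bond order in the IAO basis, by charge the IAO charge, at B3LYP-D3(BJ)/def2-SVP. By that measure the saddle point has C6-C1 with a bond order of 0.60 at the transition state and C5-C6 with a bond order of 0.60. How much of each bond's own change is that? C6-C1 has made 65% of its change in bond order, while C5-C6 has made 38% of its change in bond order. The two bonds that only change their order appear as C5-C4 with a bond order of 1.16 and C4-C1 with a bond order of 1.00. Where does that place the saddle point along the way? The two forming and breaking bonds have made 51% of their change in bond order on average, and the blind forecast that the transition state would be central holds: this is a central transition state.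

There remains the height of the crossing, and before any energy a convention is needed: the level is ωB97M-V/def2-TZVP//B3LYP-D3(BJ)/def2-SVP in the gas phase and the energies are given in electronic energy, unless something else is named; a barrier is counted from the minimum at the reactant end of the path. Between the two ends the computed path shows a -6.4 kcal/mol reaction energy in electronic energy between the minima at the two ends of the path at ωB97M-V/def2-TZVP//B3LYP-D3(BJ)/def2-SVP in the gas phase. How much does the choice of functional matter for the climb? The geometry level itself yields a barrier of 48.9 kcal/mol in electronic energy above the minimum at the reactant end of the path at B3LYP-D3(BJ)/def2-SVP in the gas phase. A second functional on the same geometries comes to a barrier of 53.3 kcal/mol in electronic energy above the minimum at the reactant end of the path at M06-2X/def2-TZVP//B3LYP-D3(BJ)/def2-SVP in the gas phase. The value to be judged is a barrier of 53.1 kcal/mol in electronic energy above the minimum at the reactant end of the path at ωB97M-V/def2-TZVP//B3LYP-D3(BJ)/def2-SVP in the gas phase. For the height, the blind forecast of 32.0 kcal/mol for the barrier in electronic energy above the minimum at the reactant end of the path at ωB97M-V/def2-TZVP//B3LYP-D3(BJ)/def2-SVP in the gas phase came out 21.1 kcal/mol too low.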